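`O=c1o[cH:7][cH:1][c:9](-c2ccccc2)[cH:3]1.Cl[C:2]#[CH:4]>>O=C1O[C@H:7]2[CH:1]=[C:9](c3ccccc3)[C@@H:3]1[C:2](Cl)=[CH:4]2`

`O=c1o[cH:7][cH:1][c:9](-c2ccccc2)[cH:3]1.[CH:2]#[CH:4]>>O=C1O[C@@H:7]2[CH:1]=[C:9](c3ccccc3)[C@H:3]1[CH:2]=[CH:4]2`

As drawn, from left to right, either reaction is a Diels-Alder reaction of a 2-pyrone with an alkyne.

Same in both the chloro member and the hydrogen member: the pyrone, a six-membered ring with one ring oxygen, a carbonyl carbon and a phenyl group. Going round the ring from the carbonyl carbon: C3, C9, C1, C7, then the ring oxygen. The phenyl group stands on C9, and the diene runs from C3 through C9 and C1 to C7. The partner in each member is an alkyne with C2 and C4 as its carbons, and C4 carries hydrogen in both.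

Bonds, same for both: C3-C2 forms and C7-C4 forms. These are the two new bonds, and no bond breaks as drawn. Inside the diene, C9-C1 rises to a double bond, C3-C9 drops to a single bond and C1-C7 drops to a single bond. C2-C4, the triple bond of the alkyne, is a double bond in the product.

The one changed group sits on C2: chlorine in the chloro member, hydrogen in the hydrogen member. C2 takes one of the new bonds, so the changed group stands directly on a reacting atom.

Products: bridged bicyclic ring esters. Three bridges join C3 and C7: the carbonyl carbon with the ring oxygen, C9 with C1, and C2 with C4. The chloro member's product keeps chlorine on C2, next to C3.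

A gap is called only where it is larger than 1.0 kcal/mol; the energies at both levels rest on the geometries optimised at B3LYP-D3(BJ)/def2-SVP; all barriers here are electronic energies in the gas phase; for either member a barrier is the height above the separated molecules.

The chloro member's barrier stands at 24.9 kcal/mol and the hydrogen member's at 23.1 kcal/mol at M06-2X/def2-TZVP: the hydrogen member has the lower one, by 1.8 kcal/mol.

At ωB97M-V/def2-TZVP, the chloro member has a barrier of 24.0 kcal/mol and the hydrogen member one of 23.1 kcal/mol: 0.9 kcal/mol apart, and so too close to call.

The chloro member's barrier moves by -0.9 kcal/mol from M06-2X/def2-TZVP to ωB97M-V/def2-TZVP, the hydrogen member's by 0.0 kcal/mol; the gap between the two, counted as the hydrogen member's barrier less the chloro member's, changes from -1.8 kcal/mol to -0.9 kcal/mol, by 0.9 kcal/mol.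

Taking the counted pairs of the class together, 533 pairs of 315 reactions, the same change of level moves a barrier by 0.5 kcal/mol in the median and a pair's gap by 0.3 kcal/mol, sizes without sign; eight of ten gaps move by 0.6 kcal/mol or less; among the 319 pairs with a called gap at M06-2X/def2-TZVP the order is the same at ωB97M-V/def2-TZVP for 273, the other way round for none and too close to call for 46; this pair is one of those counted.

When a further pair of the class is taken up, the gap at ωB97M-V/def2-TZVP is usually found within 0.6 kcal/mol of the gap at M06-2X/def2-TZVP; a single barrier moves further, though by less than twice as much: 0.5 kcal/mol in the median against 0.3 kcal/mol; none of these numbers says how accurate either level is.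

This pair's gap moves by 0.9 kcal/mol, beyond the 0.6 kcal/mol that eight of ten keep; the hydrogen member has the lower barrier at M06-2X/def2-TZVP; at ωB97M-V/def2-TZVP the two are too close to call.

How often such an estimate holds was counted on some computed cases of the class; for further cases it may hold less often.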